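The allyl member: `C=CC[N:6]=[N+:8]=[N-:5].C[C:9]#[C:4]Br>>C=CC[n:6]1[n:8][n:5][c:9](C)[c:4]1Br`. The tert-butyl member: `CC(C)(C)[N:6]=[N+:8]=[N-:5].C[C:9]#[C:4]Br>>CC(C)(C)[n:6]1[n:8][n:5][c:9](C)[c:4]1Br`. The two reactions drawn here belong to one class: read from left to right, each is a 1,3-dipolar cycloaddition of an azide to an alkyne.

What stays the same in both reactions is the alkyne partner and the azide chain. The alkyne is a propyne with bromine on one end: C4 carries the bromine, C9 carries a methyl group, and C4-C9 is the triple bond. The azide chain runs N6, N8, N5, with N8 in the middle bearing a formal positive charge and N5 at the end bearing a formal negative charge. In the allyl member and the tert-butyl member alike, two bonds form, N6-C4 and N5-C9, and no bond breaks. C4-C9, N6-N8 and N8-N5 remain as bonds of a new ring of five atoms. The one group that is changed stands on N6, an atom that gains a bond. In the allyl member it is a chain of three carbons, joined to N6 through a methylene carbon and ending in a carbon-carbon double bond that the drawing leaves untouched. In the tert-butyl member it is a carbon bearing three methyl groups, joined directly to N6. Each product is a triazole with bromine on C4 and methyl on C9; N6 carries the allyl group in one product and the tert-butyl group in the other.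

The geometries come from the gas phase for both media; gaps of 1.0 kcal/mol or less are left uncalled; electronic energy and the level B3LYP-D3(BJ)/def2-SVP apply to every barrier here; a barrier means, for both members, the height above the separated molecules. In the gas phase, the allyl member has a barrier of 14.3 kcal/mol and the tert-butyl member one of 16.3 kcal/mol, a gap of 2.0 kcal/mol with the allyl member as the lower. In a conductor-like polarizable continuum model of toluene one finds a barrier of 15.4 kcal/mol for the allyl member and of 17.5 kcal/mol for the tert-butyl member; the allyl member's is the lower by 2.1 kcal/mol. The barriers move by +1.1 kcal/mol for the allyl member and by +1.2 kcal/mol for the tert-butyl member between the gas phase and the conductor-like model of toluene; the gap between the two, counted as the tert-butyl member's barrier less the allyl member's, changes from +2.0 kcal/mol to +2.1 kcal/mol, by 0.1 kcal/mol. Among 420 counted pairs that 327 reactions of the class form, the median size of a barrier's move is 1.2 kcal/mol, that of a gap's move 0.2 kcal/mol; 0.5 kcal/mol or less is the move of eight gaps in ten; among the 226 pairs with a called gap in the gas phase the order is the same in the conductor-like model of toluene for 201, the other way round for none and too close to call for 25; the count takes in this pair too. When a further pair of the class is taken up, the gap in the conductor-like model of toluene is estimated as the gap in the gas phase, plus or minus 0.5 kcal/mol in eight cases of ten; a single barrier is another matter: its median move, 1.2 kcal/mol, is at least twice the gap's, 0.2 kcal/mol; none of these numbers says how accurate the continuum model is. With 0.1 kcal/mol, the move of this pair's gap lies within the allowance of 0.5 kcal/mol; the allyl member has the lower barrier in the gas phase and in the conductor-like model of toluene alike: the order holds.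

How often such an estimate holds was counted on some computed cases of the class; for further cases it may hold less often.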